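How high is the barrier to turning the acetyl group of this amide about its bond to nitrogen? The structure in question is `O=C(Nc1cn2cc(nc2cc1)[CH2:5][N:1]([CH3:3])[C:6](=[O:2])[CH3:4])c1ccc(cc1)-c1ccc(cc1)C(F)(F)F`, and the moving part is C6-N1. The nitrogen N1 carries a methyl group, C3, and a methylene arm, C5, which leads to a fused heteroaromatic ring system; the carbonyl carbon C6 carries the oxygen O2 and the methyl group C4. What happens here is a turn about the carbon-nitrogen bond in a tertiary amide. Both end points share one drawing. The side of O2 is held by C3 at the outset and by C5 at the finish. Geometries and energies were taken from OrbMol v2, which is a neural network potential.

The forecaster reasoned that turning about C6-N1 broke the donation from nitrogen into the carbonyl, and took a simple dialkyl acetamide in the gas phase as the starting point, since no polar medium there stabilised the charge-separated ground state. At the start, the bulkier arm C5 sat beside the acetyl methyl C4, and the forecaster judged that this mild strain, relieved on twisting, trimmed the barrier a little. The methylene arm also seemed mildly electron-withdrawing, which weakened the donation from nitrogen and trimmed the estimate slightly further. The end form was considered sterically better, with the larger arm beside the small oxygen and the small methyl C3 beside C4. It also appeared to offer the carbonyl oxygen a weak contact with the acidic ring hydrogen of the imidazole portion, although repulsion from the ring nitrogen could offset this unless the arm turned the favourable way. Since the arm could rotate to pick that contact, the forecaster placed the end only a little below the start. At the saddle, the nitrogen was pictured as pyramidal and out of conjugation with the carbonyl, with C6-N1 stretched to almost a single bond.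

Gas-phase electronic energy is meant, measured from the first minimum. The computation finds a 16.3 kcal/mol barrier. The path was followed from a single initial conformer. The forecast of 16.5 kcal/mol for the barrier was 0.2 kcal/mol too high. The end lies 2.0 kcal/mol below the start, which leaves a barrier of 18.3 kcal/mol for the way back. The guess for end minus start, -0.7 kcal/mol, turned out 1.3 kcal/mol too high. The potential was trained to match ωB97M-V/def2-TZVPD. The geometry along the path comes next. C6-N1 goes from 1.37 Å through 1.44 Å at the top to 1.36 Å. The guess for the axis at the transition state, 1.45 Å, ended up 0.01 Å too long. The angle sum at N1 reads about 335° at the top, against 358° at the outset and 357° at the finish. The two substituents on the nitrogen can be followed by their torsions. At the top the torsion angle O2-C6-N1-C3 comes to 63°; it is about -5° at the outset and about 165° at the finish. At the top the torsion angle O2-C6-N1-C5 comes to -65°; it is about -165° at the outset and about 5° at the finish. At the top both groups on N1 lean toward O2, one on each face of the carbonyl plane. The remaining bonds of the acetyl group complete the account. C6-O2 stands at 1.20 Å at the top, against 1.22 Å at the outset and 1.22 Å at the finish. C6-C4 reads 1.50 Å at the top, against 1.52 Å at the outset and 1.51 Å at the finish. Just one of the two paths over the top was followed.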